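The forecaster saw the drawn structures and the bonds that change, and it saw no number of the calculation. Anyone with a pencil can start from the same place: `C[Si](C)(C)[C@@H:4]1[C:2](=O)[CH:3]=[C:9]1c1ccncc1>>C[Si](C)(C)/[CH:4]=[C:9](/c1ccncc1)[CH:3]=[C:2]=O`. The starting material is a four-membered ring with a carbonyl group, a trimethylsilyl group and a pyridine ring on it. Now for the atoms. C2 carries the carbonyl oxygen, C4 carries the silyl group and one hydrogen, and C9 carries the pyridine ring. C3 and C9 share the ring double bond. Across the arrow, the one bond that breaks is C2-C4, and the ring is gone. C3-C9 drops to a single bond. C9-C4 rises to a double bond, and so does C2-C3, which leaves C2 as the ketene carbon at the end of an open chain.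

The step drawn here, read from left to right, is an electrocyclic ring opening of a cyclobutenone to a vinylketene.

The forecaster reasoned that the silyl group on C4 would help the breaking bond along. It expected that group to swing outward during the opening (a mistake, since the drawn product has it turned inward, cis to C3), and that no penalty would be paid for its direction. The forecaster thought the pyridine ring on C9 would add some stabilization as the system delocalized. That help should be limited, the forecaster argued, because the ring is poor in electrons. The forecaster expected a barrier somewhat under that of the parent cyclobutenone. The forecaster pictured C2-C4 at the top of the climb as clearly stretched yet still short of the product distance. The forecaster reasoned that the step should be close to thermoneutral. It concluded that a partly broken bond and partly shifted double bonds should put the transition state centrally.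

Now for what a chemist would want to know about the climb. For the energies that come next, energies are given in electronic energy at ωB97M-V/def2-TZVP//B3LYP-D3(BJ)/def2-SVP in the gas phase, unless something else is named, and a barrier is counted from the minimum at the reactant end of the path. The calculation gives a barrier of 23.9 kcal/mol in electronic energy above the minimum at the reactant end of the path at ωB97M-V/def2-TZVP//B3LYP-D3(BJ)/def2-SVP in the gas phase. The blind forecast of 26.0 kcal/mol for the barrier in electronic energy above the minimum at the reactant end of the path at ωB97M-V/def2-TZVP//B3LYP-D3(BJ)/def2-SVP in the gas phase came out 2.1 kcal/mol too high. The open vinylketene comes with a reaction energy of 2.9 kcal/mol in electronic energy between the minima at the two ends of the path at ωB97M-V/def2-TZVP//B3LYP-D3(BJ)/def2-SVP in the gas phase. The path runs in one stage, and the saddle point has a single imaginary frequency of 460i cm-1.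

Next comes the bond that has to go. The ring starts with C2-C4 at 1.57 Å at the reactant end of the path, and the optimised saddle point has C2-C4 at 2.15 Å at the transition state. The forecast of 2.10 Å for C2-C4 came out 0.05 Å too short, which counts as a hit.

How do the electrons look along the way? Here the bond orders are of Wiberg's kind, in the IAO basis and the charges are IAO charges, at B3LYP-D3(BJ)/def2-SVP. The carbonyl carbon starts with a charge of 0.38 e on C2 at the reactant end of the path and arrives at a charge of 0.40 e on C2 at the transition state. The silyl-bearing carbon starts with a charge of -0.45 e on C4 at the reactant end of the path and arrives at a charge of -0.51 e on C4 at the transition state.

The bonds come last. The breaking one stands at a C2-C4 bond order of 0.40, and C2-C4 has covered 59% of the way to its product bond order. Around the remaining ring atoms the calculation shows a C2-C3 bond order of 1.35, a C9-C4 bond order of 1.32 and a C3-C9 bond order of 1.34. As to where the saddle point sits on the path, the blind forecast that the transition state would be central holds: this is a central transition state.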